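On seeing `[H]/N=[CH:3]\[CH3:6]` and `C[CH:7]=[O:4]` side by side, the forecaster pictured a coupled transfer of two hydrogen atoms around a ring of six atoms. The drawn structures fix the bookkeeping. C7-H3 forms and O4-H6 forms. H3-C3 breaks and C6-H6 breaks. The products are `C[CH2:7][OH:4]` and `[CH2:6]=[C:3]=N`. For naming, partner A is `[H]/N=[CH:3]\[CH3:6]`, which bears C6, C3, H6 and H3, and partner B is `C[CH:7]=[O:4]`, which bears O4 and C7.

The forecaster reasoned that H3 would travel to the carbonyl carbon with the character of a hydride. It reasoned that H6 would travel to the oxygen with the character of a proton, and that the coupling of the two would spare the system any charged intermediate. The cost was expected to come from two sources. The forecaster judged both carbon-hydrogen bonds of the imine to be strong and unactivated, and it thought that neither the methyl group nor the nitrogen would offer help, but this was mistaken for C6-H6, which is α to the C=N bond and is activated by it. The forecaster held that the cumulated product would lie high in energy, so that the transition state should carry a part of that cost. The methyl group on the aldehyde was expected to make the carbonyl carbon a somewhat poorer acceptor of H3. From these arguments the forecaster concluded that the barrier should stand above what pericyclic reactions usually need.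

On geometry, the forecaster argued that both new bonds should be substantially made at the saddle point. It guessed a length for each of the two new bonds that would still exceed the final one. The forecaster judged the bond distances to be only moderately product-like, and it concluded that the position of the transition state should be called central.

The calculation locates a saddle point with the six reacting atoms in one ring, and the path runs in one stage. The calculated geometry of that ring has C7-H3 at 1.25 Å and O4-H6 at 1.23 Å and H3-C3 at 1.48 Å and C6-H6 at 1.35 Å at the transition state. The end points of the path give the scale for these lengths. The two bonds that break begin with H3-C3 at 1.10 Å at the reactant end of the path and C6-H6 at 1.10 Å. The two bonds that form finish with C7-H3 at 1.11 Å at the product end of the path and O4-H6 at 0.97 Å. The motion across the saddle point belongs to a single imaginary frequency of 1575i cm-1. Within that motion, of the stretching of the four forming and breaking bonds in the imaginary mode, O4-H6 makes up 39%, and of the stretching of the four forming and breaking bonds in the imaginary mode, C6-H6 makes up 37%.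

How far each bond has gone needs a convention: by bond order is meant the Wiberg bond order in the IAO basis, by charge the IAO charge, at B3LYP-D3(BJ)/def2-SVP. According to the calculation, C7-H3 has made 63% of its change in bond order at the transition state, and H3-C3 has made 64% of its change in bond order. For the hydrogen that goes to oxygen, O4-H6 has made 50% of its change in bond order, and C6-H6 has made 51% of its change in bond order. Over the whole ring, on average the four forming and breaking bonds stand at 57% of their change in bond order. The flow of charge between the two molecules is also given by the calculation: partner A has given up 0.30 e of charge at the transition state.

The question of height comes next, and it too needs a convention: unless something else is named, an energy here is an electronic energy at ωB97M-V/def2-TZVP on geometries from B3LYP-D3(BJ)/def2-SVP in the gas phase, and a barrier is counted from the separated molecules. The calculation gives a barrier of 58.7 kcal/mol in electronic energy above the separated molecules at ωB97M-V/def2-TZVP//B3LYP-D3(BJ)/def2-SVP in the gas phase. For the balance between the two sides it gives a reaction energy of 17.6 kcal/mol in electronic energy between the separate, relaxed molecules of the two sides at ωB97M-V/def2-TZVP//B3LYP-D3(BJ)/def2-SVP in the gas phase. A split of the climb into the bending of each molecule and the contact between them is available from the calculation at the level of the geometries: the 67.2 kcal/mol of electronic energy to distort partner A, the 21.0 kcal/mol of electronic energy to distort partner B and the electronic interaction energy of -37.8 kcal/mol between them add up to the barrier of 50.4 kcal/mol in electronic energy above the separated molecules at B3LYP-D3(BJ)/def2-SVP in the gas phase.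

The verdicts can now be taken item by item. On the bond to the carbonyl carbon, the blind forecast of 1.40 Å for C7-H3 at the transition state came out 0.15 Å too long, which counts as a hit. On the bond to oxygen, the forecast of 1.28 Å for O4-H6 came out 0.05 Å too long, which counts as a hit. On the place of the saddle point along the path, the blind forecast that the transition state would be central holds: the transition state is central. On the height, the blind forecast of 50.0 kcal/mol for the barrier in electronic energy above the separated molecules at ωB97M-V/def2-TZVP//B3LYP-D3(BJ)/def2-SVP in the gas phase came out 8.7 kcal/mol too low.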